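Look at the groups on the reacting atoms before anything else, and keep the drawing in front of you: `COC(=O)[C:8](/[CH:5]=[N:1]/C1OCCO1)=[N+:7]=[N-:6]>>COC(=O)[c:8]1[cH:5][n:1](C2OCCO2)[n:6][n:7]1`. The step drawn here, read from left to right, is a ring closure of an alpha-diazoimine to a 1,2,3-triazole.

What does the left side hold? C8 carries the methyl ester group and the diazo unit, with N7 as the middle nitrogen and N6 as the terminal one. As drawn, N7 bears a formal plus charge and N6 a formal minus charge. Next to C8 stands C5, which carries one hydrogen and a double bond to the imine nitrogen N1. And what sits on N1? You find a carbon bonded to two oxygens. That carbon and its oxygens belong, with two further carbons, to a saturated ring of five atoms.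

Now the right side. The product is the triazole, with five atoms in its new ring: three nitrogens and two carbons. What is new there? N1-N6 forms, and the ring closes through N7, C8 and C5. Which bonds are gone? As drawn, no bond breaks. In the alternating drawing of the ring, N1-C5 and N7-C8 drop to single bonds and C5-C8 rises to a double bond. N1 now has three partners: C5, N6 and the carbon between the two oxygens. The formal charges on N7 and N6 are gone.

The energies are electronic, in the gas phase; the geometries come from B3LYP-D3(BJ)/def2-SVP and stay the same at both levels; reaction energies are differences between the reactant and the product, each at its lowest located minimum. For this step the calculation gives a reaction energy of -14.7 kcal/mol at B3LYP-D3(BJ)/def2-SVP and of -11.9 kcal/mol at B3LYP-D3(BJ)/def2-TZVP; the shift is +2.8 kcal/mol. For this class (92 counted steps), the shift has a median of +2.3 kcal/mol, eight of ten from +1.9 kcal/mol to +2.8 kcal/mol; this step, one of those counted, lies at the upper end of that span. On a further step of the class, the estimate of the reaction energy at B3LYP-D3(BJ)/def2-TZVP is the value at B3LYP-D3(BJ)/def2-SVP plus 2.3 kcal/mol, give or take 0.5 kcal/mol, that span's farthest reach from its median; what the margin covers is the shift's spread among the counted steps, not the error of either level. On this step: -14.7 kcal/mol plus 2.3 kcal/mol gives -12.4 kcal/mol; at B3LYP-D3(BJ)/def2-TZVP the calculation gives -11.9 kcal/mol, 0.5 kcal/mol away, inside the margin.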